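What can be read off the drawing before any energy is known? The reactant is `O=C(C(F)(F)F)[C:9]1=[CH:4][C@H:1](c2ccccc2)[S:2](=O)(=O)[CH2:6]1`. Its ring has five members, one of them a sulfur atom carrying two oxygens. S2 is bonded to C1 on one side and to C6 on the other. C1 carries the phenyl group and one hydrogen, and it is a stereocentre. C6 is a methylene with two hydrogens and no other group. C4, joined to C1, carries one hydrogen and a double bond to C9. C9 carries the trifluoroacetyl group and closes the ring through C6.

Which bonds have to change? C1-S2 breaks and C6-S2 breaks. Sulfur dioxide leaves, and the four carbons remain as an open chain. C1-C4 rises to a double bond and C9-C6 rises to a double bond, while C4-C9 drops to a single bond.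

Where is the fork, if both paths break the same bonds? It lies in the geometry about C1-C4 in the product. The E-alkene path is drawn as `O=C(C(F)(F)F)[C:9]1=[CH:4][C@H:1](c2ccccc2)[S:2](=O)(=O)[CH2:6]1>>O=C(C(F)(F)F)[C:9](/[CH:4]=[CH:1]/c1ccccc1)=[CH2:6].O=[S:2]=O`. The Z-alkene path ends in `[CH2:6]=[C:9](/[CH:4]=[CH:1]\c1ccccc1)C(=O)C(F)(F)F` with the same sulfur dioxide beside it. In the E-alkene the phenyl group and C9 lie on opposite sides of C1-C4, and in the Z-alkene on the same side.

What would one expect from these structures alone? The forecaster reasoned that C1 would have to turn as the sulfur left. It reasoned that the phenyl group would swing outward on the way to the E-alkene. On the way to the Z-alkene it should swing inward, toward the departing sulfur dioxide and toward C9 with its trifluoroacetyl group. The forecaster expected that the E-alkene path would have the lower barrier, and it reasoned that the gap should be the one that separates an outward from an inward turn of an aryl group.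

Terms first: what follows is electronic energy at ωB97M-V/def2-TZVP on geometries from B3LYP-D3(BJ)/def2-SVP in the gas phase wherever nothing else is named, with each barrier counted from the reactant at its lowest located minimum. On the direction of the gap, the blind forecast that the E-alkene path would have the lower barrier holds: the barrier in electronic energy above the reactant at its lowest located minimum at ωB97M-V/def2-TZVP//B3LYP-D3(BJ)/def2-SVP in the gas phase on the Z-alkene path, 35.4 kcal/mol, is higher than that on the E-alkene path, 30.2 kcal/mol. The blind forecast of 4.0 kcal/mol for the gap by which the E-alkene path would lie below the other, both barriers taken in electronic energy above the reactant at its lowest located minimum at ωB97M-V/def2-TZVP//B3LYP-D3(BJ)/def2-SVP in the gas phase, came out 1.2 kcal/mol too small, which counts as a hit. Stated as a plain difference, the barrier in electronic energy above the reactant at its lowest located minimum at ωB97M-V/def2-TZVP//B3LYP-D3(BJ)/def2-SVP in the gas phase of the E-alkene path lies 5.2 kcal/mol below that of the Z-alkene path, and the E-alkene path is favoured over the Z-alkene path, of the paths computed.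

How much hangs on the choice of method? A second pair of barriers comes from the calculation too, and the barrier in electronic energy above the reactant at its lowest located minimum at B3LYP-D3(BJ)/def2-SVP in the gas phase on the E-alkene path, 15.7 kcal/mol, is lower than that on the Z-alkene path, 19.9 kcal/mol. And the separated products, how do they compare? The reaction energy in electronic energy between the separate, relaxed molecules of the two sides at ωB97M-V/def2-TZVP//B3LYP-D3(BJ)/def2-SVP in the gas phase on the Z-alkene path, 19.0 kcal/mol, is higher than that on the E-alkene path, 17.1 kcal/mol.

A height alone leaves the shape open. What do the two transition states look like? The charges are IAO charges and the bond orders are of Wiberg's kind, in the IAO basis, at B3LYP-D3(BJ)/def2-SVP. The saddle point on the E-alkene path has lengths of 2.52 Å for C1-S2 and 2.12 Å for C6-S2 at the E-alkene transition state, and C1-S2 is further along than C6-S2 at the E-alkene transition state. The Z-alkene path has lengths of 2.56 Å for C1-S2 and 2.21 Å for C6-S2 at the Z-alkene transition state, and C1-S2 is further along than C6-S2 at the Z-alkene transition state. Where on the path do these points stand? The transition state is central in both paths.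

Do the charges tell the two apart? The charge on C1 at the Z-alkene transition state, -0.14 e, and that at the E-alkene transition state, -0.14 e, are about the same, and the charge on S2 at the Z-alkene transition state, 1.50 e, is more negative than that at the E-alkene transition state, 1.53 e. Across the pair, C1-S2 at the E-alkene transition state, 2.52 Å, is shorter than that bond at the Z-alkene transition state, 2.56 Å, and C6-S2 at the E-alkene transition state, 2.12 Å, is shorter than that bond at the Z-alkene transition state, 2.21 Å.

Does the barrier go along with the C6-S2 distance at the transition state?

In this pair the lower barrier in electronic energy above the reactant at its lowest located minimum at ωB97M-V/def2-TZVP//B3LYP-D3(BJ)/def2-SVP in the gas phase goes with the shorter C6-S2 distance at the transition state.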